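`COC(=O)c1cccc[c:3]1[O:7][C:9](C)=[S:5]`

The case concerns one aromatic ring with two neighbouring substituents. On one ring carbon sits a methyl ester group. On the adjacent ring carbon, C3, sits O7, the oxygen that links the ring to C9. C9 carries a methyl group and is joined to S5 by a drawn double bond, so the chain leading away from the ring runs C3, O7, C9, S5.

The reaction as drawn is `COC(=O)c1cccc[c:3]1[O:7][C:9](C)=[S:5]>>COC(=O)c1cccc[c:3]1[S:5][C:9](C)=[O:7]`. As drawn, from left to right, this step is a 1,3 shift of an aryl group from oxygen to sulfur in O-aryl thiono compounds.

On the right-hand side, S5 is bound to both C3 and C9, and O7 is bound to C9 alone, by a double bond. Reading the two sides against each other, C3-S5 forms and C3-O7 breaks. In the same step, O7-C9 rises to a double bond and C9-S5 drops to a single bond. The ester group stands on the ring carbon next to C3 on both sides, and the methyl group stays on C9.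

The drawing leaves open what lies between its two ends: the distances around C3 along the way, the place of the transition state and the height it reaches. In what comes, unless something else is named, an energy here is an electronic energy at B3LYP-D3(BJ)/def2-SVP in the gas phase and a barrier is counted from the minimum at the reactant end of the path. Throughout, the bond orders are of Wiberg's kind, in the IAO basis.

The atom to watch is C3, bonded to O7 in the reactant and to S5 in the product. What are the distances C3-S5 and C3-O7 at the opening of the stretch in which these bonds change? In the calculation, at 2% of the stretch of the path in which the bonds change, the electronic energy at B3LYP-D3(BJ)/def2-SVP in the gas phase is 13.7 kcal/mol above the minimum at the reactant end of the path, with C3-S5 at 2.59 Å (bond order 0.07), C3-O7 at 1.43 Å (0.93).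

Where does the transition state lie on this path? The transition state lies at 51% of the stretch of the path in which the bonds change. How does it rank when judged by its bond orders? Early or late is judged here by the bond orders: on average the two forming and breaking bonds have come 54% of their way at the transition state (early under 40%, late over 60%), which makes it central; the place on the way, in per cent of the stretch, is a second measure. The path has a single stage.

How high is this transition state? The calculation arrives at a barrier of 39.2 kcal/mol at B3LYP-D3(BJ)/def2-SVP in the gas phase, in electronic energy, above the minimum at the reactant end of the path. Beside it stands a barrier of 40.5 kcal/mol at ωB97M-V/def2-TZVP//B3LYP-D3(BJ)/def2-SVP in the gas phase, in electronic energy, above the minimum at the reactant end of the path.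

Attention returns to C3 and its two partners, S5 and O7. In the computed path, at 73% of the stretch of the path in which the bonds change, the electronic energy at B3LYP-D3(BJ)/def2-SVP in the gas phase is 30.8 kcal/mol above the minimum at the reactant end of the path, with C3-S5 at 2.08 Å (bond order 0.85), C3-O7 at 2.03 Å (0.18). At 73% of that stretch the path is not yet at its end: the energy there lies 39.6 kcal/mol above the minimum at the product end of the path. The calculation gives a reaction energy of -8.8 kcal/mol at B3LYP-D3(BJ)/def2-SVP in the gas phase, in electronic energy, between the minima at the two ends of the path.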